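How high is the barrier for this motion? We start at the board, with the molecule in front of us: `CC[CH2:2][N:6]([c:5]1nc(-c2ccc(C(C)(C)C)cc2)cs1)[C:7](/[C:1](=C(/C)O)[C:4]#N)=[O:3]`. What happens here is a turn about the carbon-nitrogen bond in an N-aryl amide. The axis is C7-N6, and we name what sits at each end of it. N6 holds a propyl chain through C2 and a thiazole ring through C5, and C5 stands between the ring sulfur and the ring nitrogen. Out on that ring hangs a phenyl group with a tert-butyl group at the para position, and both ride along at the far end, away from the axis. C7 carries the carbonyl oxygen O3 and the alkene carbon C1. C1 bears the nitrile through C4, and its alkene partner holds a methyl group and a hydroxyl group. We draw the start and the end alike, with no bond formed or broken, and we follow the shape along the path. Both geometries and energies are those of a neural network potential named OrbMol v2. The drawing leaves us with questions. Which neighbour holds the side of O3 at each end? How far does C7-N6 stretch on the way up? Does N6 fold out of flat? Does the alkene stay where it is, or does C7-C1 join the turn? Does the thiazole ring stay still on N6-C5? And does the final form sit higher than the starting one?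

We take the ends of the motion first, watching where O3 points. The side of O3 is held by C5 in the starting form and by C2 in the final form. The torsion O3-C7-N6-C2 runs from about 175° in the starting form to 105° at the top of the barrier and to about 5° in the final form. At the top of the barrier the dihedral angle O3-C7-N6-C5 comes to -86°; it is about 0° in the starting form and about -160° in the final form. Now we look at the axis itself and the atoms on it. C7-N6 goes from 1.37 Å through 1.43 Å at the top of the barrier to 1.38 Å. C7-O3 passes from 1.21 Å in the starting form to 1.20 Å at the top of the barrier and to 1.21 Å in the final form. The total of the bond angles around N6 moves from 360° through about 360° at the top of the barrier to 359°. Then we look outward to the neighbours. A turn about C7-C1 comes with the motion. At the top of the barrier the departure from flat about C7-C1 comes to about 10°; it is about 75° in the starting form and about 55° in the final form. N6-C5 turns as well on the way.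

OrbMol v2 imitates ωB97M-V/def2-TZVPD. With the shapes on the board, we write the energies beside them. The zero is the starting minimum, with gas-phase electronic energy, except where stated. The passage costs a climb of 13.4 kcal/mol in electronic energy to the saddle point. The path started from one initial conformer. Beside it we write 13.3 kcal/mol as the free energy of activation at 298 K and one atmosphere (low modes after Grimme). Counted from the start, the final form is 1.9 kcal/mol higher in electronic energy. In free energy at 298 K, the end minus the start is 1.2 kcal/mol. We also note a return barrier of 11.5 kcal/mol in electronic energy. Only one of the two ways over the top was computed.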